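Three things stand on or next to the reacting atoms of `COc1ccc([C:9]2=[CH:5][CH2:3][C:2](=O)[O:4][C@@H:1]2C)cc1`: C9 carries a phenyl ring with a methoxy group at the para position, C1 carries a methyl group and one hydrogen and is a stereocentre, and C2 is the carbonyl carbon of a cyclic ester. The whole reaction as drawn is `COc1ccc([C:9]2=[CH:5][CH2:3][C:2](=O)[O:4][C@@H:1]2C)cc1>>COc1ccc(/[C:9]([CH:5]=[CH2:3])=[CH:1]\C)cc1.O=[C:2]=[O:4]`. As drawn, from left to right, this step is a retro-hetero-Diels-Alder loss of carbon dioxide from a 3,6-dihydro-2-pyranone to a diene.

The starting molecule has a six-membered ring made of C9, C5, C3, C2, O4 and C1. O4 is the ring oxygen of the ester, joined to the carbonyl carbon C2 on one side and to C1 on the other. C5 is a ring alkene carbon bearing one hydrogen and double-bonded to C9, and C3 is a methylene group between C5 and C2. Two ring bonds break in this step: C3-C2, between the methylene carbon and the carbonyl carbon, and C1-O4, between the carbon bearing the methyl group and the ring oxygen. C2 leaves the ring with O4 and its carbonyl oxygen as a molecule of carbon dioxide, in which O4-C2 rises to a double bond. In the carbon chain, C5-C9 drops to a single bond, while C3-C5 and C9-C1 each rise to a double bond. The product `[CH2:3]=[CH:5]/[C:9](=[CH:1]/C)c1ccc(OC)cc1` is an open diene with no ring of the old kind: C3 is now a methylene end, C1 an alkene carbon bearing the methyl group and one hydrogen, and C9 holds the aryl ring between the two new double bonds. The second product is `O=C=O`.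

The geometries come from B3LYP-D3(BJ)/def2-SVP; the barriers, electronic energies in the gas phase, count from the reactant at its lowest located minimum. This step's barrier is 37.8 kcal/mol at B3LYP/def2-SVP and 37.2 kcal/mol at B3LYP-D3(BJ)/def2-SVP: it moves by -0.6 kcal/mol. For that change the class's median is -1.0 kcal/mol over 476 steps computed alike; eight of ten lie between -1.7 kcal/mol and -0.1 kcal/mol; this step lies inside that span. For a next step of this class computed alike: add the class's median to the barrier at B3LYP/def2-SVP and allow for 0.9 kcal/mol: so near the sum came to the barrier at B3LYP-D3(BJ)/def2-SVP in eight of ten or more of these steps. Tried on this step: 36.8 kcal/mol expected, 37.2 kcal/mol found at B3LYP-D3(BJ)/def2-SVP: off by 0.4 kcal/mol, inside the allowance.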